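What did the forecaster think on seeing `CN(C)C(=O)[C@@H:3]([CH3:5])[N+:7](C)(C)[O-:6]`? The forecaster reasoned that the oxide oxygen would take a hydrogen from the methyl carbon next door while the nitrogen departs, all within one cyclic step. You can read the bookkeeping off the drawing yourself. O6 carries the formal negative charge and N7 the formal positive one. H5 sits on C5, and C5 is joined to C3, the carbon that bears both N7 and the dimethylamide group. In the reaction `CN(C)C(=O)[C@@H:3]([CH3:5])[N+:7](C)(C)[O-:6]>>CN(C)C(=O)[CH:3]=[CH2:5].C[N:7](C)[OH:6]` the bond H5-O6 forms. H5-C5 breaks, and C3-N7 breaks as well. What remains is the acrylamide `C=CC(=O)N(C)C` and the hydroxylamine `CN(C)O`.

How did the reasoning go on from there? The forecaster argued that the carbonyl next to C3 should steady any negative character building up on the carbon atoms. It reasoned that the emerging double bond could begin to conjugate with the amide, and that this should trim the barrier below what it thought usual for eliminations of this kind. The forecaster pictured a fairly even cyclic step. It expected C3-N7 to be stretched clearly beyond its normal length, and it expected H5-C5 to be only partly broken with the hydrogen already bound to oxygen in good part. From that balance of breaking and making the forecaster concluded that the transition state would be central.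

Now to the optimised saddle point, which has the amide carbonyl s-cis to the forming C3-C5 double bond. Is it a true saddle point? It carries a single imaginary frequency of 850i cm-1. How are the reacting atoms laid out? You find an angle H5-C5-C3-N7 of 0° at the transition state. Start with the hydrogen in flight. It sets out from H5-C5 at 1.10 Å at the reactant end of the path. At the top of the path the calculation has H5-C5 at 1.29 Å at the transition state and H5-O6 at 1.31 Å. On the carbon side of that transfer, the forecast of 1.35 Å for H5-C5 is 0.06 Å longer than the calculated value and counts as a hit.

Next the leaving group. The bond begins as C3-N7 at 1.54 Å at the reactant end of the path, and the saddle point shows C3-N7 at 2.22 Å at the transition state. The forecast of 2.05 Å for C3-N7 is 0.17 Å shorter than the calculated value.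

Lengths alone do not tell you how far a bond has changed, and for that you need a convention: by bond order is meant the Wiberg bond order in the IAO basis, by charge the IAO charge, at B3LYP-D3(BJ)/def2-SVP. How far has each bond come? For the hydrogen's old bond, H5-C5 has covered 46% of the way to its product bond order at the transition state, and for its new one, H5-O6 has covered 44% of the way to its product bond order. For the bond to nitrogen, C3-N7 has covered 65% of the way to its product bond order. Averaged over the set, the three forming and breaking bonds have made 52% of their change in bond order on average. The same analysis returns a synchronicity of 0.87 at the transition state. Where on the path does that place the saddle point? The blind forecast that the transition state would be central holds: the transition state is central.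

What moves in the imaginary mode? Here of the stretching of the three forming and breaking bonds in the imaginary mode, H5-O6 makes up 57%, and of the stretching of the three forming and breaking bonds in the imaginary mode, H5-C5 makes up 42%.

One question is left: how high is the climb? Before any energy you need the convention: energies are given in electronic energy at ωB97M-V/def2-TZVP//B3LYP-D3(BJ)/def2-SVP in the gas phase, unless something else is named, and a barrier is counted from the reactant at its lowest located minimum. Across the step as a whole the computed balance is a 9.7 kcal/mol reaction energy in electronic energy between the separate, relaxed molecules of the two sides at ωB97M-V/def2-TZVP//B3LYP-D3(BJ)/def2-SVP in the gas phase. The choice of functional shows in the climb too, and at the level of the geometry itself you get a barrier in electronic energy above the reactant at its lowest located minimum at B3LYP-D3(BJ)/def2-SVP in the gas phase that comes to 17.5 kcal/mol. The reference value is a barrier in electronic energy above the reactant at its lowest located minimum at ωB97M-V/def2-TZVP//B3LYP-D3(BJ)/def2-SVP in the gas phase that comes to 28.6 kcal/mol. As for the height, the blind forecast of 27.0 kcal/mol for the barrier in electronic energy above the reactant at its lowest located minimum at ωB97M-V/def2-TZVP//B3LYP-D3(BJ)/def2-SVP in the gas phase lies 1.6 kcal/mol under the calculated value and counts as a hit.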